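The propyl member as drawn: `CCC[C:3]1=[C:1](C#N)[C:4](=[O:9])[C:5](=[O:7])[O:6]1>>CCC[C:3]([C:1](C#N)=[C:4]=[O:9])=[O:6].[C-:5]#[O+:7]`. The 4-methylphenyl member as drawn: `Cc1ccc([C:3]2=[C:1](C#N)[C:4](=[O:9])[C:5](=[O:7])[O:6]2)cc1>>Cc1ccc([C:3]([C:1](C#N)=[C:4]=[O:9])=[O:6])cc1.[C-:5]#[O+:7]`. Read from left to right, both reactions drawn here are of one class: each is a loss of carbon monoxide from a furan-2,3-dione to an alpha-oxoketene.

Same core in both reactions: a five-membered ring of four carbons and one oxygen, with one carbon-carbon double bond and two neighbouring carbonyl groups. Reading the labels, the ring runs C3, C1, C4, C5, O6 and back to C3. C1-C3 is the ring double bond, C1 carries the cyano group, C4 is a ketone carbon with O9, and C5 is a carbonyl carbon with O7, bonded to the ring oxygen O6. Two bonds break, O6-C5 and C5-C4, and no new link between separate atoms forms. That opens the ring and frees C5 with O7 as carbon monoxide, a product shared by both members. Now redraw what remains: O6-C3 rises to a double bond, C1-C3 drops to a single bond, C4-C1 rises to a double bond; in the carbon monoxide, C5-O7 rises to a triple bond. The other product is an open chain: C3 is a ketone carbon with O6, C1 still has the cyano group, and C4 with O9 is the ketene end.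

The one thing changed is the group on C3: a propyl chain in the propyl member, a benzene ring with a methyl group on the ring carbon opposite the point of attachment in the 4-methylphenyl member. Neither breaking bond touches C3. It is bonded to O6, one end of O6-C5, so the group stands one atom away from a bond that breaks.

Gaps of 1.0 kcal/mol or less are left uncalled; the barriers are given in electronic energy, in the gas phase; a barrier means, for both members, the height above the reactant at its lowest located minimum; one set of geometries, from B3LYP-D3(BJ)/def2-SVP, serves both levels. For the propyl member the barrier at M06-2X/def2-TZVP is 27.7 kcal/mol, for the 4-methylphenyl member it is 31.4 kcal/mol, a gap of 3.7 kcal/mol with the propyl member as the lower. The propyl member's barrier stands at 27.0 kcal/mol and the 4-methylphenyl member's at 30.0 kcal/mol at ωB97M-V/def2-TZVP, a gap of 3.0 kcal/mol with the propyl member as the lower. Set against M06-2X/def2-TZVP, ωB97M-V/def2-TZVP moves the propyl member's barrier by -0.7 kcal/mol and the 4-methylphenyl member's by -1.4 kcal/mol; the gap between the two, counted as the 4-methylphenyl member's barrier less the propyl member's, changes from +3.7 kcal/mol to +3.0 kcal/mol, by 0.7 kcal/mol. Among 365 counted pairs that 258 reactions of the class form, a single barrier moves by a median of 1.2 kcal/mol, the gap of a pair by a median of 0.2 kcal/mol, signs left aside; eight of ten gaps stay within 0.6 kcal/mol; of the 208 pairs whose gap is called at M06-2X/def2-TZVP, the order at ωB97M-V/def2-TZVP is the same in 196, the reverse in none and too close to call in 12; the count takes in this pair too. Should a further pair of this class come up, carry the gap over from M06-2X/def2-TZVP to ωB97M-V/def2-TZVP unchanged and allow 0.6 kcal/mol, which covers eight cases of ten; against a gap's 0.2 kcal/mol, a barrier's own median move is 1.2 kcal/mol: twice as much or more; how true either level is lies outside these numbers. With 0.7 kcal/mol, the move of this pair's gap lies beyond the allowance of 0.6 kcal/mol; the propyl member has the lower barrier at M06-2X/def2-TZVP and at ωB97M-V/def2-TZVP alike: the order holds.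

How often such an estimate holds was counted on some computed cases of the class; for further cases it may hold less often.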